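Two carbon-carbon bonds have to be made and two carbon-nitrogen bonds broken in `CO[c:6]1nc[cH:5][n:2][n:1]1.Fc1cccc(C[C:3]#[CH:8])c1>>CO[c:6]1nc[cH:5][cH:8][c:3]1Cc1cccc(F)c1.[N:2]#[N:1]`: C6-C3 and C5-C8 form, and C6-N1 and N2-C5 break. The ring of `CO[c:6]1nc[cH:5][n:2][n:1]1` has six atoms, three of them nitrogen. C6 carries the methoxy group and is bonded to N1, while C5 carries a hydrogen and is bonded to N2. The triple bond of `[CH:8]#[C:3]Cc1cccc(F)c1` joins C3, which bears the methylene link to the fluorinated benzene ring, to the terminal carbon C8. N1 and N2 stay bonded to each other and leave as `N#N`. The ring with the methoxy group in `COc1ncccc1Cc1cccc(F)c1` has six atoms, one of them nitrogen.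

How high does the saddle point between these two ends lie above the complex of the reactants? How far does that figure move from one kind of energy to the next? And what energy separates the two ends of the path?

As drawn, from left to right, this step is a Diels-Alder reaction of a triazine or pyridazine with an alkyne in which dinitrogen leaves in the same kinetic step. From the saddle point the path followed at this level leads down to the aromatic ring and dinitrogen and passes the bicyclic adduct's geometry without stopping at a minimum.

To put numbers on these questions, barriers are counted from the complex of the two partners; unless something else is named they are given in electronic energy, in the gas phase, at ωB97M-V/def2-TZVP//B3LYP-D3(BJ)/def2-SVP. The calculation finds a 31.4 kcal/mol barrier in electronic energy above the complex of the two partners at ωB97M-V/def2-TZVP//B3LYP-D3(BJ)/def2-SVP in the gas phase.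

Zero-point energy is the vibrational energy that a molecule keeps even in its lowest vibrational state. With this term included, the saddle point has a 31.5 kcal/mol barrier in electronic energy with zero-point energy above the complex of the two partners at ωB97M-V/def2-TZVP//B3LYP-D3(BJ)/def2-SVP in the gas phase. Taken as a shift, the barrier, counted from the complex of the two partners, moves by 0.1 kcal/mol, which counts as about the same, when electronic energy with zero-point energy takes the place of electronic energy at B3LYP-D3(BJ)/def2-SVP in the gas phase.

Enthalpy is the next kind of energy. The saddle point then has a 30.3 kcal/mol barrier in enthalpy above the complex of the two partners at ωB97M-V/def2-TZVP//B3LYP-D3(BJ)/def2-SVP in the gas phase. Taken as a shift, the barrier, counted from the complex of the two partners, falls by 1.1 kcal/mol when enthalpy takes the place of electronic energy at B3LYP-D3(BJ)/def2-SVP in the gas phase.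

Free energy comes next, first in its harmonic form. This treatment yields a 34.5 kcal/mol barrier in free energy (harmonic, 1 atm) above the complex of the two partners at ωB97M-V/def2-TZVP//B3LYP-D3(BJ)/def2-SVP in the gas phase. As a shift, the barrier, counted from the complex of the two partners, rises by 3.1 kcal/mol when free energy (harmonic, 1 atm) takes the place of electronic energy at B3LYP-D3(BJ)/def2-SVP in the gas phase.

The treatment of the low modes is the next choice. That choice yields a 33.4 kcal/mol barrier in free energy (low modes after Grimme, 1 atm) above the complex of the two partners at ωB97M-V/def2-TZVP//B3LYP-D3(BJ)/def2-SVP in the gas phase. Its shift has its own figure: the barrier, counted from the complex of the two partners, rises by 2.0 kcal/mol when free energy (low modes after Grimme, 1 atm) takes the place of electronic energy at B3LYP-D3(BJ)/def2-SVP in the gas phase.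

The last choice is the standard state. The harmonic treatment now yields a 34.5 kcal/mol barrier in free energy (harmonic, 1 M) above the complex of the two partners at ωB97M-V/def2-TZVP//B3LYP-D3(BJ)/def2-SVP in the gas phase. The treatment of the low modes yields a 33.4 kcal/mol barrier in free energy (low modes after Grimme, 1 M) above the complex of the two partners at ωB97M-V/def2-TZVP//B3LYP-D3(BJ)/def2-SVP in the gas phase.

The step has a reaction energy of -95.8 kcal/mol in electronic energy between the minima at the two ends of the path at ωB97M-V/def2-TZVP//B3LYP-D3(BJ)/def2-SVP in the gas phase. It has a reaction energy of -93.4 kcal/mol in electronic energy between the minima at the two ends of the path at B3LYP-D3(BJ)/def2-SVP in the gas phase.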